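In `FC(F)(F)[C:1]#[N+:7][O-:6]` the carbon C1 carries a trifluoromethyl group and is joined through N7 to the terminal oxygen O6, which bears the formal negative charge. In `O=C1CC[CH:4]=[C:9]1Br` the ring double bond lies between C4, which carries a hydrogen, and C9, which carries the bromine and sits next to the carbonyl carbon. Two new bonds are drawn in `O=C1CC[C@H:4]2[O:6][N:7]=[C:1](C(F)(F)F)[C@@:9]12Br`: C1-C9 forms and O6-C4 forms, while C1-N7 drops to a double bond and C9-C4 drops to a single bond. The reacting atoms form a ring of five atoms at the transition state.

The forecaster reasoned that the trifluoromethyl group makes the dipole a good partner for nucleophilic alkenes. It reasoned that carbonyl and bromine leave this alkene electron-poor, so that the match would be only moderate. The forecaster expected the new quaternary centre at C9, the fusion of the two rings and the bromine facing the incoming C1 to add to the barrier. For the reaction energy, the forecaster expected a large release from trading pi bonds for sigma bonds, and it thought that the loss of enone conjugation and the ring fusion would take some of it back.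

As a convention, barriers are counted from the separated molecules; unless something else is named they are given in electronic energy, in the gas phase, at ωB97M-V/def2-TZVP//B3LYP-D3(BJ)/def2-SVP. With all geometries kept fixed, the barrier in electronic energy above the separated molecules in the gas phase, always with the saddle point and the minima on both sides as optimised at B3LYP-D3(BJ)/def2-SVP, comes to 8.7 kcal/mol at B3LYP-D3(BJ)/def2-SVP, 13.0 kcal/mol at B3LYP-D3(BJ)/def2-TZVP, 17.3 kcal/mol at ωB97X-D/def2-TZVP and 13.5 kcal/mol at ωB97M-V/def2-TZVP. On the height of the saddle point, the blind forecast of 14.0 kcal/mol for the barrier in electronic energy above the separated molecules at ωB97M-V/def2-TZVP//B3LYP-D3(BJ)/def2-SVP in the gas phase was 0.5 kcal/mol too high, which counts as a hit. The blind forecast of -40.0 kcal/mol for the reaction energy in electronic energy between the separate, relaxed molecules of the two sides at ωB97M-V/def2-TZVP//B3LYP-D3(BJ)/def2-SVP in the gas phase was 8.1 kcal/mol too high.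

The same saddle point can be quoted in other kinds of energy. For the zero-point correction, going from electronic energy to electronic energy with zero-point energy at B3LYP-D3(BJ)/def2-SVP in the gas phase moves the barrier, counted from the separated molecules, by 0.5 kcal/mol, which counts as about the same. Next, going from electronic energy to enthalpy at B3LYP-D3(BJ)/def2-SVP in the gas phase moves the barrier, counted from the separated molecules, by 0.1 kcal/mol, which counts as about the same. The free energy is a different matter: going from electronic energy to free energy (harmonic, 1 atm) at B3LYP-D3(BJ)/def2-SVP in the gas phase raises the barrier, counted from the separated molecules, by 14.7 kcal/mol. With the low modes treated separately, going from electronic energy to free energy (low modes after Grimme, 1 atm) at B3LYP-D3(BJ)/def2-SVP in the gas phase raises the barrier, counted from the separated molecules, by 14.9 kcal/mol. The standard state of a free energy for dissolved species refers each species to unit molar concentration and not to the pressure of an ideal gas. Quoted in that state, the calculation yields a barrier in free energy (low modes after Grimme, 1 M) above the separated molecules at ωB97M-V/def2-TZVP//B3LYP-D3(BJ)/def2-SVP in the gas phase that comes to 26.5 kcal/mol.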